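Exam question: in the step `c1(cc(ccc1O)[C@H:7]1[C@@H:1](C(c2c(O1)cc(OC(/C=C/c1ccccc1)=O)cc2)=O)[O:4][C:9](=[O:6])C)O>>[OH:6][C:9](=[O:4])C.c12c(o[c:7]([cH:1]c1=O)-c1ccc(c(c1)O)O)cc(cc2)OC(/C=C/c1ccccc1)=O`, which bonds change, what does the transition state look like, and how large is the barrier?

Answer: O6-H7 forms, and O4-C1 and C7-H7 break. Inside the acetate, C9-O6 falls to a single bond and C9-O4 turns into a double bond in the drawn acetic acid, where O6 bears the former H7. This is a loss of acetic acid from an acetate.

The reactant holds a six-membered ring with one ring oxygen, fused to a benzene ring. The acetate hangs on C1 through O4, and C9 is its carbonyl carbon, double-bonded to O6. C1 has a ketone carbonyl on one side and C7 on the other. C7 carries H7, the ring oxygen and an aryl ring with two hydroxyl groups. In the product, C1 keeps its own hydrogen and C7 keeps its aryl ring, and what becomes of C1-C7 is a question for the bond orders.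

What do the three drawn bonds measure in the molecules on either side? The optimised reactant has O4-C1 measuring 1.43 Å at the path's reactant end and C7-H7 at 1.09 Å at the start of the path. In the acetic acid, the computation finds O6-H7 at 0.97 Å at the path's product end.

How long are these bonds at the transition state, where H7 lies between C7 and O6? That structure has 1.32 Å for O6-H7 and 1.93 Å for O4-C1 and 1.30 Å for C7-H7 at the transition state.

How much bonding do these distances carry? Here, Wiberg bond orders come from GFN2-xTB. The three drawn bonds have a bond order of 0.36 for O6-H7 at the saddle point, a bond order of 0.36 for O4-C1 and a bond order of 0.43 for C7-H7. Around C9, the same structure shows a bond order of 1.42 for C9-O6 and a bond order of 1.46 for C9-O4. The ring bond between the two carbons that lose their substituents has a bond order of 1.26 for C1-C7.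

What is the barrier, and where does the step end up in energy? Behind the energies and coordinates stands OrbMol v2 (a neural network potential). The potential was trained to match ωB97M-V with def2-TZVPD. A small network trained on related steps at the potential's target DFT level corrected each electronic energy. For the energies, barriers start from the starting minimum, as gas-phase electronic energy. The computation shows a barrier that comes to 53.4 kcal/mol. For the step as a whole, the computed figure is a -12.1 kcal/mol reaction energy, from one end of the path to the other, the products lying together as one complex. The path was traced from a single initial conformer. Zero-point energy is left out of the electronic energies, and a hydrogen moves in this step. Not drawn is a hydrogen bond at the end, from a hydroxyl hydrogen to O4.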